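The bonds to be made and broken stand in the labelled reaction `COC(OC)[CH2:4][C:5](C)(C)[S@:7](C)=[O:2]>>COC(OC)[CH:4]=[C:5](C)C.C[S:7][OH:2]`. The step drawn here, read from left to right, is a sulfoxide syn elimination. H4-O2 forms, and H4-C4 and C5-S7 break: one bond is made and two are lost. The reactant `COC([CH2:4][C:5](C)(C)[S@:7](C)=[O:2])OC` is an open-chain sulfoxide. Its sulfur, S7, is a stereocentre as drawn and carries a methyl group, the oxygen O2 and the carbon C5. C5 is a quaternary carbon: beside S7 it bears two methyl groups and C4. C4 is a methylene carbon, with H4 as one of its two hydrogens, and it links C5 to an acetal carbon that carries two methoxy groups. The hydrogen that changes partners therefore stands on the carbon next to the one that bears sulfur. The single molecule gives two products. In `COC([CH:4]=[C:5](C)C)OC`, C4-C5 rises to a double bond, and C4 now bears a single hydrogen. In `C[S:7][OH:2]`, S7 keeps its methyl group and O2, S7-O2 drops to a single bond, and O2 now bears the former H4. On geometries from B3LYP-D3(BJ)/def2-SVP throughout: electronic energies in the gas phase, with barriers from the reactant at its lowest located minimum. At B3LYP-D3(BJ)/def2-SVP this step's barrier is 21.3 kcal/mol, at B3LYP-D3(BJ)/def2-TZVP 27.0 kcal/mol: a move by +5.7 kcal/mol. The median move among 121 steps of its class computed alike is +6.1 kcal/mol; the middle eight tenths reach from +5.0 kcal/mol to +7.2 kcal/mol: this step lies inside that span. The barrier at B3LYP-D3(BJ)/def2-TZVP of a next step computed alike is estimated by its barrier at B3LYP-D3(BJ)/def2-SVP with the class's median added, give or take 1.1 kcal/mol: eight of ten or more of the counted steps lay inside. Left as they are, this step's two barriers are 5.7 kcal/mol apart; the median puts the sum at 27.4 kcal/mol, a distance of 0.4 kcal/mol: within the allowance. This step is one of the 121 steps counted.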